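`C[CH:7]1[C:5](=O)[NH:9][CH:8]1C`

The bonds to look at are C8-C7, N9-C5, C7-C5 and C8-N9, in the reaction `C[CH:7]1[C:5](=O)[NH:9][CH:8]1C>>[H]/[N:9]=[CH:8]/C.C[CH:7]=[C:5]=O`. A class here gathers steps in which the same bonds change; in this step a carbon-carbon bond breaks, a carbon-nitrogen bond breaks, a carbon-carbon single bond becomes a double bond and a carbon-nitrogen single bond becomes a double bond; its fellow members are steps that start from one molecule, from two public data sets, recomputed here. The sorting looks at the changing bonds and at which of them share an atom, at nothing beyond in the molecule; the members hold up to 9 non-hydrogen atoms. The starting molecule `C[CH:8]1[NH:9][C:5](=O)[CH:7]1C` is a beta-lactam, a four-membered ring made of C5, N9, C8 and C7 with an amide group built into it. C5 is the carbonyl carbon of that amide and carries the oxygen. N9 is the amide nitrogen and carries one hydrogen. C7 and C8 are the other two ring atoms, and each carries one methyl group and one hydrogen. Two opposite sides of the ring are lost in the same step: C8-C7 breaks and N9-C5 breaks. At the saddle point the reacting atoms form a ring of four atoms. One product is the imine `[H]/[N:9]=[CH:8]/C`: C8-N9 rises to a double bond, N9 bears one hydrogen, and C8 bears one hydrogen and one methyl group. The other is the ketene `C[CH:7]=[C:5]=O`: C7-C5 rises to a double bond, C5 bears the oxygen as well, and C7 bears one hydrogen and one methyl group. Measured from the minimum at the reactant end of the path, the two barriers share one level, B3LYP-D3(BJ)/def2-SVP in the gas phase, which also gave geometries and harmonic frequencies; in this class one molecule passes through the saddle point. No vibration is ever at rest; what all of them keep at absolute zero is the zero-point energy, and its change enters the barrier. This step's barrier is 69.4 kcal/mol in electronic energy and 66.3 kcal/mol with zero-point energy: a correction of -3.1 kcal/mol. Among 77 steps of this class the correction runs from -3.9 kcal/mol to -1.9 kcal/mol in four cases of five, with -3.1 kcal/mol as its median; the step told here lies inside that range. A margin of 1.2 kcal/mol around the electronic barrier less 3.1 kcal/mol took in at least four in five of these steps: keep it for a further step. Applied here the rule yields 66.3 kcal/mol, the calculation 66.3 kcal/mol; that leaves 0.0 kcal/mol, which is inside the margin.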